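Let us start with what is drawn. We have two nitrones, `[CH2:4]=[N+:8]([O-:2])CC(=O)OC` and `[CH2:4]=[N+:8]([O-:2])c1ccccc1`, and each meets propene, `C=CC`. The first carries a (methoxycarbonyl)methyl group on N8: a methylene stands between the nitrogen and the ester group. The second carries a phenyl ring, bonded directly to N8. We write out the first reaction, `COC(=O)C[N+:8](=[CH2:4])[O-:2].C[CH:7]=[CH2:1]>>COC(=O)C[N:8]1[CH2:4][CH2:1][C@H:7](C)[O:2]1`, and then the second, `c1ccc([N+:8](=[CH2:4])[O-:2])cc1.C[CH:7]=[CH2:1]>>C[C@H:7]1[O:2][N:8](c2ccccc2)[CH2:4][CH2:1]1`. In each, C4-C1 forms and O2-C7 forms, and a five-membered ring closes. N8 takes neither new bond, but the varied group stands on it, and N8 is bonded to both C4 and O2. So our one change sits right next to the atoms of the nitrone that take on the new bonds.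

What should that change do? From the structures one would expect the phenyl ring to be conjugated with the nitrone in the reactant. The forecaster reasoned that this conjugation would be largely lost on the way to the transition state. Paying it back should raise the barrier of the phenyl member. The methylene spacer of the other member would have no conjugation to lose. The forecaster concluded that the (methoxycarbonyl)methyl member would have the lower barrier and would lie below the phenyl member by a gap tied to that lost conjugation.

What follows is electronic energy at ωB97M-V/def2-TZVP on geometries from B3LYP-D3(BJ)/def2-SVP in the gas phase, with each barrier counted from the separated molecules, wherever nothing else is named. On the order of the two barriers, the blind forecast that the (methoxycarbonyl)methyl member would have the lower barrier does not hold: the barrier in electronic energy above the separated molecules at ωB97M-V/def2-TZVP//B3LYP-D3(BJ)/def2-SVP in the gas phase for the (methoxycarbonyl)methyl member, 10.3 kcal/mol, is higher than that for the phenyl member, 8.2 kcal/mol. As for the size of the gap, the blind forecast of 2.0 kcal/mol for the gap by which the (methoxycarbonyl)methyl member would lie below the other, both barriers taken in electronic energy above the separated molecules at ωB97M-V/def2-TZVP//B3LYP-D3(BJ)/def2-SVP in the gas phase, came out 4.1 kcal/mol too large. In the calculation, the barrier in electronic energy above the separated molecules at ωB97M-V/def2-TZVP//B3LYP-D3(BJ)/def2-SVP in the gas phase of the (methoxycarbonyl)methyl member lies 2.1 kcal/mol above that of the phenyl member.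

Now we go to the transition states, the exo approach in each member. C4 and O2 both sit directly on N8. The bonds to ask about are C4-C1 and O2-C7. By bond order is meant the Wiberg bond order in the IAO basis, at B3LYP-D3(BJ)/def2-SVP. The transition state is early in both members. Bond by bond, the two members are about the same in the mean share of their change in bond order that the two forming bonds have made, the share of its change in bond order that C4-C1 has made, the share of its change in bond order that O2-C7 has made and the synchronicity, all at the transition state.

Where does the step end? The reaction energy in electronic energy between the separate, relaxed molecules of the two sides at ωB97M-V/def2-TZVP//B3LYP-D3(BJ)/def2-SVP in the gas phase for the (methoxycarbonyl)methyl member, -38.3 kcal/mol, is higher than that for the phenyl member, -41.0 kcal/mol. We close the board with another pair of barriers: the barrier in electronic energy above the separated molecules at B3LYP-D3(BJ)/def2-SVP in the gas phase for the (methoxycarbonyl)methyl member, 5.0 kcal/mol, is higher than that for the phenyl member, 2.7 kcal/mol.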